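Start with what is drawn. The diene `Cl[C:9]1=[CH:1]C[CH:3]=[CH:2]1` is a five-membered ring with chlorine on C9, which is bonded to the terminus C1; the other terminus, C3, carries only hydrogen. In the alkene `[CH2:4]=[CH:5][N+](=O)[O-]` the nitro group sits on C5, and C4 is a plain methylene end. Two bonds form, C1-C5 and C3-C4. C9-C2 rises to a double bond, while C1-C9, C2-C3 and C4-C5 drop to single bonds. The full change is `Cl[C:9]1=[CH:1]C[CH:3]=[CH:2]1.O=[N+]([O-])[CH:5]=[CH2:4]>>O=[N+]([O-])[C@H:5]1[C@H:1]2C[C@H:3]([CH:2]=[C:9]2Cl)[CH2:4]1`, and the reacting atoms close a ring of six at an exo transition state.

The forecaster reasoned that a diene tied into a ring should pay nothing to reach the shape it needs for the addition. It thought that the nitro group would make the alkene a very good acceptor partner, and that the chlorine should only slightly disturb the diene. The forecaster argued that trading two pi bonds for two sigma bonds should release a good deal of energy.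

A word on bookkeeping: energies are given in electronic energy at ωB97M-V/def2-TZVP//B3LYP-D3(BJ)/def2-SVP in the gas phase, unless something else is named, and a barrier is counted from the separated molecules. For the climb to the saddle point, the calculation gives a barrier of 12.3 kcal/mol in electronic energy above the separated molecules at ωB97M-V/def2-TZVP//B3LYP-D3(BJ)/def2-SVP in the gas phase. The blind forecast of 12.0 kcal/mol for the barrier in electronic energy above the separated molecules at ωB97M-V/def2-TZVP//B3LYP-D3(BJ)/def2-SVP in the gas phase came out 0.3 kcal/mol too low, which counts as a hit. On the energy of the whole step, the blind forecast of -36.0 kcal/mol for the reaction energy in electronic energy between the separate, relaxed molecules of the two sides at ωB97M-V/def2-TZVP//B3LYP-D3(BJ)/def2-SVP in the gas phase came out 1.7 kcal/mol too low, which counts as a hit.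

That is only one way to quote this saddle point. Zero-point energy is the vibrational energy that a molecule keeps even in its ground vibrational state. Including it leads to a barrier of 14.4 kcal/mol in electronic energy with zero-point energy above the separated molecules at ωB97M-V/def2-TZVP//B3LYP-D3(BJ)/def2-SVP in the gas phase. The thermal terms then give a barrier of 13.6 kcal/mol in enthalpy above the separated molecules at ωB97M-V/def2-TZVP//B3LYP-D3(BJ)/def2-SVP in the gas phase. The next kind is a barrier of 27.8 kcal/mol in free energy (harmonic, 1 atm) above the separated molecules at ωB97M-V/def2-TZVP//B3LYP-D3(BJ)/def2-SVP in the gas phase. With the low modes treated differently, the same saddle point has a barrier of 28.1 kcal/mol in free energy (low modes after Grimme, 1 atm) above the separated molecules at ωB97M-V/def2-TZVP//B3LYP-D3(BJ)/def2-SVP in the gas phase. At the other standard state it is a barrier of 26.2 kcal/mol in free energy (low modes after Grimme, 1 M) above the separated molecules at ωB97M-V/def2-TZVP//B3LYP-D3(BJ)/def2-SVP in the gas phase.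

Now the method: with the saddle point and the minima on both sides kept as optimised at B3LYP-D3(BJ)/def2-SVP, the barrier in electronic energy above the separated molecules in the gas phase comes to 5.5 kcal/mol at B3LYP-D3(BJ)/def2-SVP, 14.4 kcal/mol at B3LYP/6-31G(d), 11.5 kcal/mol at M06-2X/def2-TZVP and 12.3 kcal/mol at ωB97M-V/def2-TZVP. Against the geometry's own level, going from B3LYP-D3(BJ)/def2-SVP to B3LYP/6-31G(d)//B3LYP-D3(BJ)/def2-SVP, in electronic energy in the gas phase, raises the barrier, counted from the separated molecules, by 9.0 kcal/mol. Likewise, going from B3LYP-D3(BJ)/def2-SVP to M06-2X/def2-TZVP//B3LYP-D3(BJ)/def2-SVP, in electronic energy in the gas phase, raises the barrier, counted from the separated molecules, by 6.0 kcal/mol.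

Solvent models come at the end. For the polar medium, going from the gas phase to the SMD (solvation model based on density) continuum model of acetonitrile at B3LYP-D3(BJ)/def2-SVP, in electronic energy, moves the barrier, counted from the separated molecules, by 0.7 kcal/mol, which counts as about the same. For the hydrocarbon medium, going from the gas phase to the SMD (solvation model based on density) continuum model of toluene at B3LYP-D3(BJ)/def2-SVP, in electronic energy, moves the barrier, counted from the separated molecules, by 1.0 kcal/mol, which counts as about the same.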